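`COC(=O)[C:6]#[N+:7][N-:5]C.COC(=O)C[C:3]#[C:2]C`

Two bonds have to be made on this board, C6-C2 and N5-C3, and the reaction as drawn is `COC(=O)[C:6]#[N+:7][N-:5]C.COC(=O)C[C:3]#[C:2]C>>COC(=O)C[c:3]1[n:5](C)[n:7][c:6](C(=O)OC)[c:2]1C`. No bond is marked to break outright, though C6-N7 and C2-C3, both triple as drawn, end up as ring bonds, and N7-N5 joins them in that ring. As drawn, from left to right, this step is a 1,3-dipolar cycloaddition of a nitrile imine to an alkyne.

Let us read the partners. N5 carries a methyl group and C6 an ester group. C2 carries a methyl group, and C3 a methylene group with an ester group on it. So C6 meets C2 while N5 meets C3, and at the saddle point the reacting atoms form a ring of five atoms.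

We take our geometries from B3LYP-D3(BJ)/def2-SVP: the saddle point and the minima on both sides are optimised there, and every other level is a single point on those structures. How high is the barrier at the geometry's own level? What do the other levels give for this saddle point, and how far does each lie from the geometry's own level?

One convention for the whole discussion: energies are given in electronic energy at B3LYP-D3(BJ)/def2-SVP in the gas phase and a barrier is counted from the separated molecules, unless something else is named. For the saddle point itself we then have a barrier that comes to 2.4 kcal/mol in electronic energy above the separated molecules at B3LYP-D3(BJ)/def2-SVP in the gas phase.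

We take the dispersion term off and keep the basis set. Here we have a barrier that comes to 11.7 kcal/mol in electronic energy above the separated molecules at B3LYP/def2-SVP//B3LYP-D3(BJ)/def2-SVP in the gas phase.

Now we put the dispersion term back and change the basis set. This level gives a barrier that comes to 1.3 kcal/mol in electronic energy above the separated molecules at B3LYP-D3(BJ)/6-31G(d)//B3LYP-D3(BJ)/def2-SVP in the gas phase. Counted from the complex, the same saddle point has a barrier that comes to 10.8 kcal/mol in electronic energy above the complex of the two partners at B3LYP-D3(BJ)/6-31G(d)//B3LYP-D3(BJ)/def2-SVP in the gas phase. One caution: in a basis of this size each partner borrows the other's basis functions once the two are close, which lowers the complex and the transition state by a few kcal/mol against the separated molecules (basis-set superposition).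

Now functional and basis set both change. Here the calculation arrives at a barrier that comes to 9.9 kcal/mol in electronic energy above the separated molecules at M06-2X/def2-TZVP//B3LYP-D3(BJ)/def2-SVP in the gas phase.

What about the whole step, from the partners to the ring? We start with a -114.6 kcal/mol reaction energy in electronic energy between the separate, relaxed molecules of the two sides at B3LYP-D3(BJ)/def2-SVP in the gas phase. Then there is a -104.8 kcal/mol reaction energy in electronic energy between the separate, relaxed molecules of the two sides at B3LYP/def2-SVP//B3LYP-D3(BJ)/def2-SVP in the gas phase. Next stands a -114.8 kcal/mol reaction energy in electronic energy between the separate, relaxed molecules of the two sides at B3LYP-D3(BJ)/6-31G(d)//B3LYP-D3(BJ)/def2-SVP in the gas phase. The last level has a -111.5 kcal/mol reaction energy in electronic energy between the separate, relaxed molecules of the two sides at M06-2X/def2-TZVP//B3LYP-D3(BJ)/def2-SVP in the gas phase.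

Now we set each barrier against the geometry's own level, and we begin with the dispersion term on its own. At B3LYP-D3(BJ)/def2-SVP, in electronic energy, the D3(BJ) dispersion term lowers the barrier, counted from the separated molecules, by 9.3 kcal/mol. Next comes the basis set, with the dispersion term kept. In electronic energy in the gas phase, the change from B3LYP-D3(BJ)/def2-SVP to B3LYP-D3(BJ)/6-31G(d)//B3LYP-D3(BJ)/def2-SVP lowers the barrier, counted from the separated molecules, by 1.1 kcal/mol. Then we take the level that changes both functional and basis set. In electronic energy in the gas phase, the change from B3LYP-D3(BJ)/def2-SVP to M06-2X/def2-TZVP//B3LYP-D3(BJ)/def2-SVP raises the barrier, counted from the separated molecules, by 7.5 kcal/mol.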